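`FC/[C:2](=[O+:4]/[O-:8])[CH2:9]F`

Two fluoromethyl groups sit on C2 in `FC/[C:2](=[O+:4]/[O-:8])[CH2:9]F>>FC/[C:2]([O:4][OH:8])=[CH:9]/F`, and C9 is the carbon of one of them, bearing fluorine, H9 and a second hydrogen. As drawn, from left to right, this step is a 1,4-shift of a hydrogen from the syn alkyl group of a carbonyl oxide to its end oxygen. C2 is double-bonded to O4, which has the formal positive charge, and O4 is joined to O8, which has the formal negative charge. H9 is the migrating hydrogen: the H9-C9 bond breaks and the H9-O8 bond forms. C2-O4 drops to a single bond and C9-C2 rises to a double bond. In the product a hydroperoxy group stands on C2, the formal charges are gone, and C9 bears fluorine and one hydrogen. Counted from the reactant at its lowest located minimum: electronic energies, gas phase, geometries from B3LYP-D3(BJ)/def2-SVP throughout. From M06-2X/def2-TZVP to ωB97M-V/def2-TZVP this step's barrier goes from 29.0 kcal/mol to 27.7 kcal/mol: by -1.3 kcal/mol. Its class, 52 steps computed alike, has a median of -1.0 kcal/mol for that change, with eight of ten from -1.2 kcal/mol to -0.7 kcal/mol: this step lies under the lower end of that span. Take the barrier at M06-2X/def2-TZVP of a next step computed alike and add the median of its class; the barrier at ωB97M-V/def2-TZVP should lie within 0.3 kcal/mol of that: eight of ten or more of the counted steps lay inside. This step's own barriers, 29.0 kcal/mol at M06-2X/def2-TZVP and 27.7 kcal/mol at ωB97M-V/def2-TZVP, differ by 1.3 kcal/mol; the class's median added gives a sum of 28.0 kcal/mol, 0.3 kcal/mol away: within the allowance; the allowance is the longer of the span's two sides from the median, so a step beyond the end nearer the median can still lie within the allowance. This step belongs to the 52 steps counted.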